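Which bonds are new and which are gone when this open-chain azide becomes a ring? In the reactant `C/[N:9]=[C:1](\C(F)F)[N:4]=[N+:7]=[N-:6]`, a methyl group sits on N9 and a difluoromethyl group on C1, and the azide chain N4, N7, N6 hangs from C1; the product is `C[n:9]1[c:1](C(F)F)[n:4][n:7][n:6]1`. The step drawn here, read from left to right, is an azide-tetrazole ring closure. On the reactant side, a double bond joins N9 to C1, and the azide chain ends in N6, which bears a formal negative charge beside the formal positive charge on N7. The product is a single five-membered ring of four nitrogen atoms and one carbon atom, and it carries no formal charges. The one new bond is N9-N6, which joins the end of the azide chain to the nitrogen of the reactant's carbon-nitrogen double bond and closes the ring. No link between two atoms is gone. With the product written in alternating single and double bonds, N9-C1 and N4-N7 drop to single bonds and C1-N4 rises to a double bond. Each reaction energy is the difference between the reactant and the product, each at its lowest located minimum: what the product side has, less what the reactant side has; everything here is at B3LYP-D3(BJ)/def2-SVP in the gas phase, the geometries and harmonic frequencies too; throughout this class one molecule becomes another. The electronic reaction energy of this step, -17.1 kcal/mol, becomes -15.6 kcal/mol with zero-point energy: the correction amounts to +1.5 kcal/mol. Every vibration keeps some energy even at absolute zero, its zero-point energy; the number of molecules stays the same, so no free motion is traded for vibration: the correction comes from vibrations that have grown stiffer or softer. Across all classes, over 14,077 computed steps in which one molecule becomes another (none larger than 26 non-hydrogen atoms), around a median of 0.0 kcal/mol, four in five of the corrections lie from -0.9 kcal/mol to +1.8 kcal/mol; where no class is known, nothing is added to the electronic reaction energy; keep a margin of 1.8 kcal/mol. +1.0 kcal/mol is the median correction of 401 counted steps of this one class; four in five of them lie from +0.9 kcal/mol to +1.7 kcal/mol; the step told here stands inside that range. The reaction energy with zero-point energy of a further step of this class is estimated by its electronic reaction energy plus 1.0 kcal/mol, the margin being 0.7 kcal/mol, as far as that range reaches from the median; neither margin says how accurate a reaction energy is at this level: each measures the spread of the correction. Here the rule by the count of molecules leaves -17.1 kcal/mol as it stands, and the calculation gives -15.6 kcal/mol: a gap of 1.5 kcal/mol, inside that rule's margin of 1.8 kcal/mol. The class's rule yields -17.1 kcal/mol plus 1.0 kcal/mol, that is -16.1 kcal/mol, and leaves 0.5 kcal/mol to the computed -15.6 kcal/mol: inside the class's margin of 0.7 kcal/mol; the nearer estimate is the class's.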